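`CC[C:1]1=[CH:9][CH:3]=[CH:4]C1.O=C[C:6](Br)=[CH2:8]`

Which quantity moves with the barrier when only the group on C1 changes? I take the reaction apart before I touch any energy.

Every member joins two partners. One is a diene in a five-membered ring, with a group on C1. The other is `C=C(Br)C=O`, and it stays the same in all four members. I write the ethyl case out whole: `CC[C:1]1=[CH:9][CH:3]=[CH:4]C1.O=C[C:6](Br)=[CH2:8]>>CC[C@:1]12C[C@H:4]([CH:3]=[CH:9]1)[C@:6](Br)(C=O)[CH2:8]2`. Now I read it. The diene runs C1, C9, C3, C4. A ring methylene links C4 back to C1 and closes the five-membered ring. The partner has its double bond between C6 and C8. C6 carries bromine and the aldehyde group. C8 is a methylene end.

Two bonds form. C1-C8 is a new bond. C4-C6 is a new bond. Nothing breaks as drawn. C9-C3 rises to a double bond. C1-C9 drops to a single bond. C3-C4 drops to a single bond. C8-C6 drops to a single bond. I count the reacting atoms: C1, C9, C3, C4, C6, C8. They form a ring of six atoms at the transition state.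

Now the product. Those six atoms stay in one ring, and C9-C3 is its one double bond. The old ring methylene links C1 and C4 across that ring. C6 holds bromine, the aldehyde group, C4 and C8. That settles the drawing.

What differs from member to member? Only the group on C1. The diene of the ethyl member is `CC[C:1]1=[CH:9][CH:3]=[CH:4]C1`, that of the methyl member `C[C:1]1=[CH:9][CH:3]=[CH:4]C1`, that of the chloro member `Cl[C:1]1=[CH:9][CH:3]=[CH:4]C1`, and that of the methoxy member `CO[C:1]1=[CH:9][CH:3]=[CH:4]C1`. The group stands directly on a reacting atom. It is the carbon that takes up C8. C4, at the other end of the diene, bears a hydrogen in every member. In the product, C1 keeps its group and holds four single bonds.

I sort the four by the atom bound to C1. The ethyl and methyl members attach through carbon. The chloro member attaches through chlorine. The methoxy member attaches through oxygen. I keep those last two as a second pair, with an atom other than carbon on C1.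

Three things are open. How high is each barrier? How does the reaction energy run across the four? How do the two new bonds share the work at the transition state? I take them one at a time.

Now I turn to energies, and energies are given in electronic energy at ωB97M-V/def2-TZVP//B3LYP-D3(BJ)/def2-SVP in the gas phase, unless something else is named, and a barrier is counted from the separated molecules. How high is each climb? In rising order of the barrier in electronic energy above the separated molecules at ωB97M-V/def2-TZVP//B3LYP-D3(BJ)/def2-SVP in the gas phase: the ethyl member, 10.8 kcal/mol, and the methyl member, 10.9 kcal/mol, about the same; the chloro member, 12.1 kcal/mol, and the methoxy member, 12.5 kcal/mol, about the same. The spread comes out as a range of 1.7 kcal/mol between the lowest and the highest value of the barrier in electronic energy above the separated molecules at ωB97M-V/def2-TZVP//B3LYP-D3(BJ)/def2-SVP in the gas phase in the series.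

I move to one other quantity. How does the reaction energy run across the four? In rising order of the reaction energy in electronic energy between the separate, relaxed molecules of the two sides at ωB97M-V/def2-TZVP//B3LYP-D3(BJ)/def2-SVP in the gas phase: the chloro member, -32.6 kcal/mol, and the ethyl member, -31.8 kcal/mol, and the methyl member, -31.8 kcal/mol, about the same; the methoxy member, -28.7 kcal/mol.

Next I go to the two new bonds at the saddle point. For this, by bond order is meant the Wiberg bond order in the IAO basis, at B3LYP-D3(BJ)/def2-SVP. Where on the path do the four stand? The transition state is early in all four members. Which has come further, C1-C8 or C4-C6? I take the pair attached through carbon now, beginning with the ethyl member. C1-C8 stands at 50% of its change in bond order at the transition state of the ethyl member, and C4-C6 stands at 20% of its change in bond order. The methyl member is the other one of this pair. C1-C8 stands at 50% of its change in bond order at the transition state of the methyl member, and C4-C6 stands at 21% of its change in bond order. I write down the verdict for each of the two. C1-C8 is further along than C4-C6 at the transition state of the ethyl member. At the transition state of the methyl member, C4-C6 is less advanced than C1-C8.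

Now the second pair, and the chloro member comes up. C1-C8 stands at 49% of its change in bond order at the transition state of the chloro member, and C4-C6 stands at 21% of its change in bond order. At the transition state of the chloro member, C1-C8 is further along than C4-C6. Then the methoxy member, with oxygen on C1. C1-C8 stands at 49% of its change in bond order at the transition state of the methoxy member, and C4-C6 stands at 25% of its change in bond order. At the transition state of the methoxy member, C1-C8 is further along than C4-C6.

What does the average over both new bonds say? The two forming bonds have made 35% of their change in bond order on average at the transition state of the ethyl member, and the two forming bonds have made 35% of their change in bond order on average at the transition state of the methyl member. For the second pair, the two forming bonds have made 35% of their change in bond order on average at the transition state of the chloro member, and the two forming bonds have made 37% of their change in bond order on average at the transition state of the methoxy member.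

One question remains, and I put it to all four at once. How evenly do the two new bonds change? In rising order of the synchronicity at the transition state: the ethyl member, 0.57, and the methyl member, 0.59, and the chloro member, 0.60, about the same; the methoxy member, 0.68.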